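The bonds to be made in `CO[CH:8]=[C:3]=O.CC(C(C)C)=[C:7]=[O:1]>>CO[C@H:8]1[C:3](=O)[O:1]/[C:7]1=C(\C)C(C)C` are C8-C7 and C3-O1, and C8-C3 and C7-O1 each drop to a single bond. Nothing leaves either molecule: every atom of both ketenes ends up in the one product. As drawn, from left to right, this step is a [2+2] cycloaddition of two ketenes to a 4-alkylidene beta-lactone (the diketene type). Take the two molecules one at a time. `CO[CH:8]=[C:3]=O` is the ketene with the methoxy group: C8 carries that group and one hydrogen and is double-bonded to C3, and C3 is double-bonded to an unlabelled oxygen. `CC(C(C)C)=[C:7]=[O:1]` is the ketene with two alkyl groups: its unlabelled end carbon carries a methyl group and an isopropyl group and is double-bonded to C7, and C7 is double-bonded to O1. Each molecule thus brings two double bonds in a row, and each puts one of them to use. From the methoxy ketene it is the carbon-carbon double bond C8-C3, with the oxygen on C3 left alone. From the other ketene it is the carbon-oxygen double bond C7-O1, with the double bond from C7 to the alkyl-bearing carbon left alone. In `CO[C@H:8]1[C:3](=O)[O:1]/[C:7]1=C(\C)C(C)C` the new ring holds four atoms, running C8, C3, O1, C7 and back to C8. C8 is now a drawn stereocentre that keeps its methoxy group and its hydrogen. C3 is the lactone carbonyl carbon, bound to the ring oxygen O1. C7 carries the exocyclic double bond to the alkyl-bearing carbon, and the drawing fixes the geometry of that double bond. Both barriers are electronic energies in the gas phase, counted from the separated molecules, on geometries from B3LYP-D3(BJ)/def2-SVP. 12.2 kcal/mol at B3LYP-D3(BJ)/def2-SVP, 14.6 kcal/mol at B3LYP-D3(BJ)/def2-TZVP: this step's barrier moves by +2.4 kcal/mol between the two. For that change the class's median is +2.5 kcal/mol over 266 steps computed alike; eight of ten lie between +1.2 kcal/mol and +3.4 kcal/mol; this step lies inside that span. What to allow for on a next step of this class computed alike: 1.3 kcal/mol around the barrier at B3LYP-D3(BJ)/def2-SVP with the class's median added, as in eight of ten or more of these steps. For this step the sum is 14.7 kcal/mol and the barrier at B3LYP-D3(BJ)/def2-TZVP 14.6 kcal/mol: 0.1 kcal/mol apart, within the allowance.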